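Which bonds have to be made and broken in `C/[N:1]=[C:7](\c1ccncc1)[O:8][C:3](C)=O>>C[N:1]([C:7](c1ccncc1)=[O:8])[C:3](C)=O`? N1-C3 forms and O8-C3 breaks.

As drawn, from left to right, this step is a Mumm rearrangement.

What sits at the reacting atoms of the reactant? In `C/[N:1]=[C:7](/[O:8][C:3](C)=O)c1ccncc1`, N1 carries a methyl group and is double-bonded to C7. C7 also carries O8 and a pyridine ring, attached through the ring carbon opposite the ring nitrogen. O8 links C7 to C3, the carbonyl carbon of an acetyl group.

How are the old and the new partner of C3 related? N1 and O8 are both bonded to C7 in the reactant, so they are neighbours of one carbon.

What becomes of the bonds at C7? C7-O8 rises to a double bond, and C7-N1 drops to a single bond.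

What does the product hold? In `C[C:3](=O)[N:1](C)[C:7](=[O:8])c1ccncc1`, N1 is bonded to three carbons: that of its methyl group, C3 and C7. Both C3 and C7 are carbonyl carbons, which makes the product an imide.

The geometries are those optimised in the gas phase, and a solvent model enters by single-point energies on them; barriers are heights above the reactant at its lowest located minimum; all barriers rest on electronic energies from B3LYP-D3(BJ)/def2-SVP. In a conductor-like polarizable continuum model of acetonitrile this step's barrier is 16.7 kcal/mol; in the SMD (solvation model based on density) continuum model of acetonitrile it is 16.1 kcal/mol, a shift of -0.6 kcal/mol with the change of model. Across the 155 steps counted in this class, the median shift of the barrier is -0.5 kcal/mol; eight of ten lie between -0.8 kcal/mol and -0.3 kcal/mol; this step is one of the counted; it lies within that span. Turning to a further step of this class, the barrier in the SMD model of acetonitrile is estimated as the one in the conductor-like model of acetonitrile less 0.5 kcal/mol, in most cases within 0.3 kcal/mol, the farthest that the span runs from its median; the margin speaks of the shift alone and leaves open whether either model is right; with 0.3 kcal/mol of margin on 0.5 kcal/mol, eight cases of ten share the sign of the shift, while its size runs from -0.8 kcal/mol to -0.3 kcal/mol. With this step's own numbers the rule reads 16.7 kcal/mol less 0.5 kcal/mol, or 16.2 kcal/mol, while the SMD model of acetonitrile gives 16.1 kcal/mol, a distance of 0.1 kcal/mol, inside the margin; without the 0.5 kcal/mol of the rule the gap is 0.6 kcal/mol.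

How often such an estimate holds was counted on some computed cases of the class; for further cases it may hold less often.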